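`CCC[CH2:2][C:1](=[O:6])[N-:9][N+:4](C)(C)C`

What happens to this rearrangement when the group on C2 is a propyl group in one reaction and an ethoxycarbonyl group in the other?

Start with what stays the same. Both reactants have a carbonyl carbon, C1, with its oxygen O6, and C1 is joined to the negatively charged N9. N9 in turn is bonded to the positively charged N4, which carries three methyl groups. The propyl member is drawn as `CCC[CH2:2][C:1](=[O:6])[N-:9][N+:4](C)(C)C>>CCC[CH2:2][N:9]=[C:1]=[O:6].C[N:4](C)C`, and the ethoxycarbonyl member as `CCOC(=O)[CH2:2][C:1](=[O:6])[N-:9][N+:4](C)(C)C>>CCOC(=O)[CH2:2][N:9]=[C:1]=[O:6].C[N:4](C)C`. Read the two drawings atom by atom and the same events appear in each. C2-N9 forms, while C2-C1 and N9-N4 break, and N4 departs with its methyl groups as a neutral amine. C1-N9 rises to a double bond.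

The one difference is the group on C2, and C2 is itself a reacting atom: one bond forms on it and another breaks on it. The change therefore sits directly on the carbon that moves from C1 to N9. That leaves two questions open. How high is the barrier in each member? And what does each transition state look like around C2?

Take the barrier to begin with, under this convention: the setting, unless another is named: electronic energy, ωB97M-V/def2-TZVP//B3LYP-D3(BJ)/def2-SVP, the gas phase, with a barrier measured from the reactant at its lowest located minimum. For this pair, from the propyl member to the ethoxycarbonyl member the barrier in electronic energy above the reactant at its lowest located minimum at ωB97M-V/def2-TZVP//B3LYP-D3(BJ)/def2-SVP in the gas phase goes up by 3.1 kcal/mol, from 37.2 kcal/mol to 40.3 kcal/mol.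

Now the transition states, where charges are IAO charges and bond orders are Wiberg bond orders in the IAO basis, at B3LYP-D3(BJ)/def2-SVP. The group stands on C2, and the bond to ask about next is C2-C1. How far has it come in each member? Here the share of its change in bond order that C2-C1 has made at the transition state of the propyl member, 48%, is smaller than that at the transition state of the ethoxycarbonyl member, 54%. What charge does the moving carbon carry at that point? In the calculation, the charge on C2 at the transition state of the ethoxycarbonyl member, -0.27 e, is more negative than that at the transition state of the propyl member, -0.19 e.

Then come C2-N9, N9-N4 and the other reacting atoms, C1, N9 and N4. For these, the two members are about the same in the share of its change in bond order that C2-N9 has made, the share of its change in bond order that N9-N4 has made, the charge on C1, the charge on N9 and the charge on N4, all at the transition state.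

Inside each member, which bond has moved on the furthest? Looking at the propyl member, at the transition state of the propyl member, N9-N4 is further along than C2-N9, and at the transition state of the propyl member, N9-N4 is further along than C2-C1. Turning to the ethoxycarbonyl member, at the transition state of the ethoxycarbonyl member, N9-N4 is further along than C2-N9, and N9-N4 is further along than C2-C1 at the transition state of the ethoxycarbonyl member.

Where on the path does the saddle point stand? The optimised structures place it plainly: the transition state is central in both members.

And where does the step end? For the products, the reaction energy in electronic energy between the separate, relaxed molecules of the two sides at ωB97M-V/def2-TZVP//B3LYP-D3(BJ)/def2-SVP in the gas phase for the propyl member, -14.6 kcal/mol, and that for the ethoxycarbonyl member, -14.3 kcal/mol, are about the same.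

Set beside the barrier difference from the start, the barrier in electronic energy above the reactant at its lowest located minimum at B3LYP-D3(BJ)/def2-SVP in the gas phase for the ethoxycarbonyl member, 35.0 kcal/mol, is higher than that for the propyl member, 33.3 kcal/mol.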